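Start with the drawing: `C[C:5](=[O:8])[C:6](c1ccccn1)=[C:7]=[O:1].C[C:2]#[CH:9]>>C[c:5]1[o:8][c:2](C)[cH:9][c:7](=[O:1])[c:6]1-c1ccccn1`. On the left, C7 is the ketene carbon, carrying O1 and a double bond to C6. C6 bears a pyridine ring, joined through the carbon next to the ring nitrogen, and also C5, a ketone carbon with a methyl group and O8. In the alkyne, C2 carries a methyl group and C9 carries a hydrogen. Reading across to the right, O8-C2 and C7-C9 are the two new bonds. The methyl-bearing alkyne carbon ends up on O8 and the hydrogen-bearing one on C7. The product has a six-membered ring of C5, O8, C2, C9, C7 and C6, with O1 still on C7 as a ring ketone and the pyridine ring still on C6.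

As drawn, from left to right, this step is a [4+2] cycloaddition of an alpha-oxoketene with an alkyne to a 4H-pyran-4-one.

Anyone planning this step has a few plain questions. How high is the barrier? How far does that number differ from one level to the next? And what is the reaction energy at each level? The saddle point and the minima on both sides were optimised at B3LYP-D3(BJ)/def2-SVP, and every other level here is a single point on those geometries.

Unless something else is named, an energy here is an electronic energy at B3LYP-D3(BJ)/def2-SVP in the gas phase, and a barrier is counted from the separated molecules. The geometry's own level gives a barrier in electronic energy above the separated molecules at B3LYP-D3(BJ)/def2-SVP in the gas phase that comes to 17.3 kcal/mol. Swapping only the basis set brings a barrier in electronic energy above the separated molecules at B3LYP-D3(BJ)/6-31G(d)//B3LYP-D3(BJ)/def2-SVP in the gas phase that comes to 15.4 kcal/mol. A different method on that same basis set gives a barrier in electronic energy above the separated molecules at M06-2X/6-31G(d)//B3LYP-D3(BJ)/def2-SVP in the gas phase that comes to 19.9 kcal/mol. That method with its other basis set brings a barrier in electronic energy above the separated molecules at M06-2X/6-311+G(d,p)//B3LYP-D3(BJ)/def2-SVP in the gas phase that comes to 22.4 kcal/mol. Another single point shows a barrier in electronic energy above the separated molecules at PBE0-D3(BJ)/def2-TZVP//B3LYP-D3(BJ)/def2-SVP in the gas phase that comes to 18.7 kcal/mol. The remaining level shows a barrier in electronic energy above the separated molecules at ωB97X-D/def2-SVP//B3LYP-D3(BJ)/def2-SVP in the gas phase that comes to 21.6 kcal/mol.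

Now the reaction energies, taken in the same order of levels. The geometry's own level has a -62.1 kcal/mol reaction energy in electronic energy between the separate, relaxed molecules of the two sides at B3LYP-D3(BJ)/def2-SVP in the gas phase. The swap of basis set brings a -63.3 kcal/mol reaction energy in electronic energy between the separate, relaxed molecules of the two sides at B3LYP-D3(BJ)/6-31G(d)//B3LYP-D3(BJ)/def2-SVP in the gas phase. The different method on that basis set shows a -63.9 kcal/mol reaction energy in electronic energy between the separate, relaxed molecules of the two sides at M06-2X/6-31G(d)//B3LYP-D3(BJ)/def2-SVP in the gas phase. With its other basis set comes a -56.4 kcal/mol reaction energy in electronic energy between the separate, relaxed molecules of the two sides at M06-2X/6-311+G(d,p)//B3LYP-D3(BJ)/def2-SVP in the gas phase. The next single point has a -63.2 kcal/mol reaction energy in electronic energy between the separate, relaxed molecules of the two sides at PBE0-D3(BJ)/def2-TZVP//B3LYP-D3(BJ)/def2-SVP in the gas phase. The remaining level gives a -64.4 kcal/mol reaction energy in electronic energy between the separate, relaxed molecules of the two sides at ωB97X-D/def2-SVP//B3LYP-D3(BJ)/def2-SVP in the gas phase.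

How far does each barrier stand from the number at the geometry's own level? Taking the single points in turn, going from B3LYP-D3(BJ)/def2-SVP to B3LYP-D3(BJ)/6-31G(d)//B3LYP-D3(BJ)/def2-SVP, in electronic energy in the gas phase, lowers the barrier, counted from the separated molecules, by 1.9 kcal/mol. Next in the row, going from B3LYP-D3(BJ)/def2-SVP to M06-2X/6-31G(d)//B3LYP-D3(BJ)/def2-SVP, in electronic energy in the gas phase, raises the barrier, counted from the separated molecules, by 2.6 kcal/mol. With the other basis set for that method, going from B3LYP-D3(BJ)/def2-SVP to M06-2X/6-311+G(d,p)//B3LYP-D3(BJ)/def2-SVP, in electronic energy in the gas phase, raises the barrier, counted from the separated molecules, by 5.1 kcal/mol. Then, going from B3LYP-D3(BJ)/def2-SVP to PBE0-D3(BJ)/def2-TZVP//B3LYP-D3(BJ)/def2-SVP, in electronic energy in the gas phase, raises the barrier, counted from the separated molecules, by 1.4 kcal/mol. Last in the row, going from B3LYP-D3(BJ)/def2-SVP to ωB97X-D/def2-SVP//B3LYP-D3(BJ)/def2-SVP, in electronic energy in the gas phase, raises the barrier, counted from the separated molecules, by 4.3 kcal/mol.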